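Reading `CC(C)(F)[C:3]#[CH:8].C[BH:6]C>>CC(C)(F)/[CH:3]=[CH:8]/[B:6](C)C`: C8-B6 and C3-H6 are the new bonds, and B6-H6 breaks. The step drawn here, read from left to right, is a hydroboration of an alkyne by a free monomeric borane, boron and hydrogen adding to one side over four centres. The left side has two molecules. `[CH:8]#[C:3]C(C)(C)F` is a terminal alkyne: C8 carries its own hydrogen, and C3 carries a carbon bearing one fluorine and two methyl groups. `C[BH:6]C` is dimethylborane, with two methyl groups and H6 on B6. The right side is one molecule, `C[B:6](C)/[CH:8]=[CH:3]/C(C)(C)F`, an alkene with boron on it. C8-C3 is drawn triple on the left and double on the right. C8 holds B6 with its two methyl groups, and C3 holds the former H6 and the fluorinated carbon. Across the double bond, as drawn, B6 and the fluorinated carbon stand trans to each other. Each reaction energy is taken between the separate, relaxed molecules of the two sides; all energies are electronic energies in the gas phase; the two levels differ in how the energy is computed, not in the structures: the geometries are those of B3LYP-D3(BJ)/def2-SVP. For this step the calculation gives a reaction energy of -52.7 kcal/mol at B3LYP/def2-SVP and of -57.5 kcal/mol at B3LYP-D3(BJ)/def2-SVP: a shift of -4.8 kcal/mol. Over 104 counted steps of this class, the same change of level shifts the reaction energy by -5.3 kcal/mol in the median, by -8.0 kcal/mol to -4.2 kcal/mol in eight of ten; among those counted, this step lies inside that span. As to a further step of the class, take 5.3 kcal/mol off the value at B3LYP/def2-SVP, and the result estimates that step's reaction energy at B3LYP-D3(BJ)/def2-SVP, with a margin of 2.7 kcal/mol (how far that span reaches from its median); the margin is on the shift between the two levels alone, not on how accurate either level is. On this step: -52.7 kcal/mol less 5.3 kcal/mol gives -58.0 kcal/mol; the calculation at B3LYP-D3(BJ)/def2-SVP has -57.5 kcal/mol, 0.5 kcal/mol away, inside the margin.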